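`C[Si](C)(C)O[C:9]1=[C:7](Cl)[C@H:5]2CC[C@@H:3]1[C:1]2=[O:4]`

I start with the bonds. C5-C1 and C3-C1 have to break. No new bond joins atoms that were apart.

Here is the step as drawn: `C[Si](C)(C)O[C:9]1=[C:7](Cl)[C@H:5]2CC[C@@H:3]1[C:1]2=[O:4]>>C[Si](C)(C)O[C:9]1=[CH:3]CC[CH:5]=[C:7]1Cl.[C-:1]#[O+:4]`.

The step drawn here, read from left to right, is a cheletropic loss of carbon monoxide from a cyclic ketone to a diene.

I read the left side atom by atom. C1 carries O4 and is bonded to both C5 and C3, so it bridges them. The six-membered ring runs through C9, C7, C5, two methylene carbons and C3. C1 closes two five-membered rings on it: one through C7 and C9, one through the two methylene carbons. C7 carries the chlorine. C9 carries the trimethylsilyloxy group. C7-C9 is the double bond of the ring.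

Now the right side. C1 and O4 have gone off as carbon monoxide. The ring keeps its six atoms. C7-C9 drops to a single bond. C5-C7 rises to a double bond. C9-C3 rises to a double bond. C1-O4 rises to a triple bond. The chlorine stays on C7, the silyloxy group stays on C9, and C5 and C3 each keep their hydrogen.

Two bonds at C1 go, so I follow C5-C1 and C3-C1 along the path. I fix my terms now: here the level is B3LYP-D3(BJ)/def2-SVP in the gas phase, energies are told in electronic energy and a barrier is measured from the minimum at the reactant end of the path, save where something else is named. For the bonds I watch, the bond orders are of Wiberg's kind, in the IAO basis.

I take C5-C1 and C3-C1 and read their lengths on the climb. 27% into the stretch of the path in which the bonds change, the electronic energy at B3LYP-D3(BJ)/def2-SVP in the gas phase stands at 26.3 kcal/mol above the minimum at the reactant end of the path; C5-C1 is 1.88 Å long (bond order 0.67), C3-C1 is 1.87 Å long (0.67).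

Where does the transition state lie? The transition state lies at 47% of the stretch of the path in which the bonds change.

How high does it stand? The climb comes out as a 33.6 kcal/mol barrier in electronic energy above the minimum at the reactant end of the path at B3LYP-D3(BJ)/def2-SVP in the gas phase. Beside it stands a 38.6 kcal/mol barrier in electronic energy above the minimum at the reactant end of the path at ωB97M-V/def2-TZVP//B3LYP-D3(BJ)/def2-SVP in the gas phase.

Which of C5-C1 and C3-C1 has come further at the transition state? C5-C1 and C3-C1 are about equally far along at the transition state.

How far have the two come there? The two breaking bonds have made 56% of their change in bond order at the transition state, on average: by that measure (under 40% early, over 60% late) it is central; where it lies on the way, in per cent of the stretch, is another measure.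

Do they change together or one after the other? Along the path C3-C1 and C5-C1 change together. Along the path the bonds change in one stage.

Now I return to C1 and read its two bonds once more. 99% into the stretch of the path in which the bonds change, the electronic energy at B3LYP-D3(BJ)/def2-SVP in the gas phase stands at 17.4 kcal/mol above the minimum at the reactant end of the path; C5-C1 is 2.66 Å long (bond order 0.05), C3-C1 is 2.63 Å long (0.06).

The point at 99% of that stretch is not the path's end: its energy stands 10.5 kcal/mol above the minimum at the product end of the path. The whole step carries a reaction energy of 6.9 kcal/mol in electronic energy between the minima at the two ends of the path at B3LYP-D3(BJ)/def2-SVP in the gas phase.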